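`O[CH:1]=[O:6].C/[CH:2]=[CH:7]\N`

You begin with the ring of four atoms in which the bonds change, C1, O6, C7 and C2 at the saddle point, and you find those atoms in this reaction: `O[CH:1]=[O:6].C/[CH:2]=[CH:7]\N>>C[C@H:2]1[C@@H:1](O)[O:6][C@H:7]1N`. What changes in this step is this: a carbon-carbon bond forms, a carbon-oxygen bond forms, a carbon-carbon double bond becomes a single bond and a carbon-oxygen double bond becomes a single bond; the class of this step holds steps that start from two molecules, taken from a public data set and computed anew, that share one pattern of such changes with it. For the class it counts which bonds change and which of them share an atom, nothing else in the molecules; no member has more than 10 non-hydrogen atoms. What are the two molecules? The one on the left is formic acid: C1 carries a hydrogen and a hydroxyl group and is double-bonded to O6. The other molecule is a chain of three carbons with its double bond between C2 and C7. What sits at those two carbons? C2 carries a methyl group and a hydrogen, C7 an amino group and a hydrogen, and the drawing places methyl and amino cis across the double bond. Is any atom charged? As drawn, none carries a formal charge. Which atoms become partners? C2-C1 is a new bond, and C7-O6 is a new bond. C7-C2 drops to a single bond, and C1-O6 drops to a single bond. What is new in the product? It holds a four-membered ring of three carbons and one oxygen, an oxetane. In that ring C1 now bears the hydroxyl group, C2 the methyl group and C7 the amino group, each with one hydrogen, and O6 has become the ring oxygen. Both barriers count from the separated molecules, at B3LYP-D3(BJ)/def2-SVP, with geometries and harmonic frequencies of that level, as ideal gases at 298.15 K and 1 atm each; in this class two molecules meet at the saddle point. To reach a free energy of activation the electronic barrier is corrected for zero-point energy, for thermal enthalpy and, through minus the temperature times its change, for entropy. This step's barrier is 34.9 kcal/mol in electronic energy and 49.3 kcal/mol in free energy: a correction of +14.4 kcal/mol. The entropy term alone comes to +13.9 kcal/mol: at the saddle point two molecules move as one unit, and free motion has turned into vibration. Four in five of 181 counted steps of the class show a correction from +12.1 kcal/mol to +15.3 kcal/mol, median +13.7 kcal/mol; this step's correction lies inside that range. Adding 13.7 kcal/mol to the electronic barrier of each of these steps gave the one in free energy to within 1.6 kcal/mol in at least four cases in five: the margin to keep. On this step the rule predicts 48.6 kcal/mol, the calculation finds 49.3 kcal/mol, 0.7 kcal/mol away, inside the margin.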